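`O=c1o[cH:3][cH:2][cH:8][cH:4]1.C/[CH:7]=[CH:9]\CO>>C[C@@H:7]1[C@H:3]2OC(=O)[C@H:4]([CH:8]=[CH:2]2)[C@@H:9]1CO`

`O=c1o[cH:3][cH:2][cH:8][cH:4]1.CC/[CH:9]=[CH:7]\C>>CC[C@@H:9]1[C@H:4]2C(=O)O[C@H:3]([CH:2]=[CH:8]2)[C@@H:7]1C`

The two reactions shown share their class: either one, taken from left to right as drawn, is a Diels-Alder reaction of a 2-pyrone with an alkene.

Both reactions share one left-hand molecule, the pyrone, a six-membered lactone ring in which C3 is bonded to the ring oxygen and C4 to the carbonyl carbon, with C2 and C8 between them. The other left-hand molecule, in each reaction, is an open-chain alkene whose double bond joins C7, bearing a methyl group, to C9. The right-hand side of each reaction is one bridged bicyclic lactone, in which the lactone link spans a new six-membered carbocycle. Two bonds form in both the hydroxymethyl member and the ethyl member: C4-C9 and C3-C7. No pair of atoms loses its bond. C9-C7 drops to a single bond, as do C2-C3 and C4-C8, and C8-C2 rises to a double bond. The one group that is changed stands on C9: a hydroxymethyl group in the hydroxymethyl member, an ethyl group in the ethyl member. On the left-hand side it sits on an alkene carbon, on the right-hand side on a ring carbon bonded to C4 and C7; on both sides it is attached directly to an atom whose bonds change. Each group is joined to C9 through a methylene carbon; the next atom out is the hydroxyl oxygen in the hydroxymethyl member and a methyl carbon in the ethyl member.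

Lower means further towards the negative; at 1.0 kcal/mol or less apart, two reaction energies are too close to call; at neither level is a structure relaxed again: reactants and products stand as optimised at B3LYP-D3(BJ)/def2-SVP; a reaction energy is, for both members, the difference between the separate, relaxed molecules of the two sides, left-hand side subtracted from right-hand side; what is compared throughout is the electronic reaction energy in the gas phase.

At B3LYP/def2-SVP the reaction energy of the hydroxymethyl member is -16.0 kcal/mol and that of the ethyl member -13.8 kcal/mol: a difference of 2.2 kcal/mol, and the hydroxymethyl member lies lower.

The hydroxymethyl member has a reaction energy of -25.9 kcal/mol at B3LYP-D3(BJ)/def2-SVP, the ethyl member one of -24.4 kcal/mol; the hydroxymethyl member's reaction energy is the lower of the two, by 1.5 kcal/mol.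

The difference, the ethyl member's reaction energy less the hydroxymethyl member's, is itself a reaction energy: that of a formal exchange, the ethyl member's reaction run forwards and the hydroxymethyl member's run backwards.

Between B3LYP/def2-SVP and B3LYP-D3(BJ)/def2-SVP the shifts in reaction energy are -9.9 kcal/mol for the hydroxymethyl member, -10.6 kcal/mol for the ethyl member; with its sign, the difference is +2.2 kcal/mol before and +1.5 kcal/mol after the change, 0.7 kcal/mol apart.

Within the class (168 counted pairs from 123 reactions), signs aside, the median is 9.7 kcal/mol for a reaction energy's shift and 0.7 kcal/mol for a difference's change, and 1.2 kcal/mol bounds the change in eight pairs out of ten; a lower member is named at B3LYP/def2-SVP in 125 pairs; at B3LYP-D3(BJ)/def2-SVP that member stays lower in 107, gives way in none, and the call is too close in 18; this pair is one of the pairs counted for the class.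

Given a further pair from this class, estimate the difference at B3LYP-D3(BJ)/def2-SVP by the one at B3LYP/def2-SVP; eight times out of ten the two lie within 1.2 kcal/mol; the ranking is kept in 107 of 125 ranked pairs; one reaction energy alone shifts by 9.7 kcal/mol in the median, at least double the 0.7 kcal/mol of a difference; what is measured is the change of level, not the error of either level.

Held against that rule, this pair's difference changes by 0.7 kcal/mol, within the rule's 1.2 kcal/mol; the hydroxymethyl member stays the lower member, at B3LYP/def2-SVP and at B3LYP-D3(BJ)/def2-SVP.

How often such an estimate holds was counted on some computed cases of the class; for further cases it may hold less often.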